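`CCC[C:2](C1CC1)=[O+:1][BH3-:3]`

On the carbonyl carbon C2 of this adduct sit a propyl chain and a cyclopropyl ring, and next to it, on O1, sits a boron, B3, with its three hydrogens: `CCC[C:2](C1CC1)=[O+:1][BH3-:3]>>CCC[C@@H:2](C1CC1)[O:1][BH2:3]`. As drawn, from left to right, this step is a hydride shift from boron to carbon in the Lewis adduct of a borane and a carbonyl compound. As drawn, O1 carries a formal plus charge and B3 a formal minus charge. H3 leaves B3 for C2, so the H3-C2 bond forms and the B3-H3 bond breaks, and C2-O1 drops to a single bond. C2 ends up with four single bonds, to the former H3, O1, the propyl chain and the cyclopropyl ring.

A chemist with only the drawing has something to work with here. The forecaster reasoned that the plus charge on O1 made C2 strongly electrophilic. It reasoned that the hydrogens on the negatively charged boron were hydridic. The forecaster judged that the arrangement at the saddle point would cost some energy. The forecaster thought the short hop and the polarisation already present in the adduct should help the transfer along. The forecaster expected the cyclopropyl ring to blunt C2 slightly and to raise the barrier a little. It argued that a dative boron-oxygen contact and a carbon-oxygen pi bond would be traded for a strong carbon-hydrogen bond and a strong covalent boron-oxygen bond. The forecaster concluded that the step should be steeply downhill.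

So how high is the climb? Unless something else is named, barriers are counted from the reactant at its lowest located minimum and given in electronic energy, in the gas phase, at ωB97M-V/def2-TZVP//B3LYP-D3(BJ)/def2-SVP. The calculation gives a 13.8 kcal/mol barrier at ωB97M-V/def2-TZVP//B3LYP-D3(BJ)/def2-SVP in the gas phase, in electronic energy, above the reactant at its lowest located minimum. The blind forecast of 13.0 kcal/mol for the barrier in electronic energy above the reactant at its lowest located minimum at ωB97M-V/def2-TZVP//B3LYP-D3(BJ)/def2-SVP in the gas phase was 0.8 kcal/mol too low, which counts as a hit.

A barrier can also be counted from the structure that the path itself starts from, and that count comes to a 13.8 kcal/mol barrier at ωB97M-V/def2-TZVP//B3LYP-D3(BJ)/def2-SVP in the gas phase, in electronic energy, above the minimum at the reactant end of the path.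

Next comes the question of method, with the structures left as they are. Level after level on the same structures (the saddle point and the minima on both sides, from B3LYP-D3(BJ)/def2-SVP), the barrier in electronic energy above the reactant at its lowest located minimum in the gas phase reads 15.8 kcal/mol at B3LYP-D3(BJ)/def2-SVP, 14.0 kcal/mol at M06-2X/6-31G(d), 15.3 kcal/mol at ωB97X-D/def2-SVP, 14.7 kcal/mol at ωB97X-D/def2-TZVP and 13.8 kcal/mol at ωB97M-V/def2-TZVP. Taking the functionals one at a time, from B3LYP-D3(BJ)/def2-SVP to ωB97X-D/def2-SVP//B3LYP-D3(BJ)/def2-SVP the barrier, counted from the reactant at its lowest located minimum, moves by 0.5 kcal/mol: the two values count as about the same; both barriers are in electronic energy in the gas phase. Staying with that functional and moving to its other basis set, from B3LYP-D3(BJ)/def2-SVP to ωB97X-D/def2-TZVP//B3LYP-D3(BJ)/def2-SVP the barrier, counted from the reactant at its lowest located minimum, falls by 1.1 kcal/mol; both barriers are in electronic energy in the gas phase. The remaining comparison is this one: from B3LYP-D3(BJ)/def2-SVP to M06-2X/6-31G(d)//B3LYP-D3(BJ)/def2-SVP the barrier, counted from the reactant at its lowest located minimum, falls by 1.8 kcal/mol; both barriers are in electronic energy in the gas phase.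

That leaves the place where the step ends. The path closes with a -28.3 kcal/mol reaction energy at ωB97M-V/def2-TZVP//B3LYP-D3(BJ)/def2-SVP in the gas phase, in electronic energy, between the minima at the two ends of the path. The geometry's own method shows a -28.1 kcal/mol reaction energy at B3LYP-D3(BJ)/def2-SVP in the gas phase, in electronic energy, between the minima at the two ends of the path. A further count has a -29.7 kcal/mol reaction energy at ωB97M-V/def2-TZVP//B3LYP-D3(BJ)/def2-SVP in the gas phase, in electronic energy, between the reactant and the product, each at its lowest located minimum. The blind forecast of -40.0 kcal/mol for the reaction energy in electronic energy between the reactant and the product, each at its lowest located minimum at ωB97M-V/def2-TZVP//B3LYP-D3(BJ)/def2-SVP in the gas phase was 10.3 kcal/mol too low.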